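`C/[N+:2]([O-:1])=[CH:3]/c1ccc(F)cc1.C1[CH:9]=[CH:4]1`

Five atoms carry all the change at the saddle point: O1, N2 and C3 from one molecule, C9 and C4 from the other, closed into a ring of five reacting atoms in the exo arrangement. The whole step is `C/[N+:2]([O-:1])=[CH:3]/c1ccc(F)cc1.C1[CH:9]=[CH:4]1>>C[N:2]1[O:1][C@H:4]2C[C@H:9]2[C@H:3]1c1ccc(F)cc1`.

Read the starting materials as drawn. In `C/[N+:2]([O-:1])=[CH:3]/c1ccc(F)cc1`, N2 has a positive formal charge, a methyl group and a double bond to C3; O1 has the negative charge; C3 holds the fluorophenyl ring. The partner `C1[CH:9]=[CH:4]1` is a three-membered carbon ring whose double bond lies between C9 and C4. In the product `C[N:2]1[O:1][C@H:4]2C[C@H:9]2[C@H:3]1c1ccc(F)cc1`, C3-C9 forms and O1-C4 forms in the same step. C3-N2 drops to a single bond. C9-C4 drops to a single bond as well, and the small carbon ring stays intact, now joined along that edge to a new ring that holds nitrogen and oxygen.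

So much can be seen from the drawings. How high is the barrier for bringing these two molecules through that five-atom ring? How much energy does the product side give back? And how far does each answer depend on the level named beside it?

A convention comes before any energy: the level is B3LYP-D3(BJ)/def2-SVP in the gas phase and the energies are given in electronic energy, unless something else is named; a barrier is counted from the separated molecules. All structures, the saddle point and the minima on both sides, were optimised there, and every other level is a single point on them.

For the geometry's own level the calculation finds a 4.4 kcal/mol barrier in electronic energy above the separated molecules at B3LYP-D3(BJ)/def2-SVP in the gas phase. The step ends with a -49.7 kcal/mol reaction energy in electronic energy between the separate, relaxed molecules of the two sides at B3LYP-D3(BJ)/def2-SVP in the gas phase.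

Next in line by name is the same functional and basis set with the correction term left off, which yields a 13.1 kcal/mol barrier in electronic energy above the separated molecules at B3LYP/def2-SVP//B3LYP-D3(BJ)/def2-SVP in the gas phase. Stated as a shift, going from B3LYP-D3(BJ)/def2-SVP to B3LYP/def2-SVP//B3LYP-D3(BJ)/def2-SVP, in electronic energy in the gas phase, raises the barrier, counted from the separated molecules, by 8.7 kcal/mol. The product side comes out with a -42.7 kcal/mol reaction energy in electronic energy between the separate, relaxed molecules of the two sides at B3LYP/def2-SVP//B3LYP-D3(BJ)/def2-SVP in the gas phase.

Then the other functional, basis set unchanged, where the computed value is a 6.7 kcal/mol barrier in electronic energy above the separated molecules at ωB97X-D/def2-SVP//B3LYP-D3(BJ)/def2-SVP in the gas phase. Against the starting level, going from B3LYP-D3(BJ)/def2-SVP to ωB97X-D/def2-SVP//B3LYP-D3(BJ)/def2-SVP, in electronic energy in the gas phase, raises the barrier, counted from the separated molecules, by 2.3 kcal/mol. Beside it stands a -57.8 kcal/mol reaction energy in electronic energy between the separate, relaxed molecules of the two sides at ωB97X-D/def2-SVP//B3LYP-D3(BJ)/def2-SVP in the gas phase.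

The remaining level keeps that functional and changes the basis set, with an 11.1 kcal/mol barrier in electronic energy above the separated molecules at ωB97X-D/def2-TZVP//B3LYP-D3(BJ)/def2-SVP in the gas phase. Its companion number is a -51.8 kcal/mol reaction energy in electronic energy between the separate, relaxed molecules of the two sides at ωB97X-D/def2-TZVP//B3LYP-D3(BJ)/def2-SVP in the gas phase. For the shift, going from B3LYP-D3(BJ)/def2-SVP to ωB97X-D/def2-TZVP//B3LYP-D3(BJ)/def2-SVP, in electronic energy in the gas phase, raises the barrier, counted from the separated molecules, by 6.7 kcal/mol.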